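Let us begin with what we can read off the board. We draw the pentafluorophenyl member as `CC(C)/[CH:2]=[S+:9]/[O-:3].Fc1c(F)c(F)c([CH:1]=[CH2:5])c(F)c1F>>CC(C)[C@H:2]1[S:9][O:3][C@H:1](c2c(F)c(F)c(F)c(F)c2F)[CH2:5]1`. The dipole `CC(C)/[CH:2]=[S+:9]/[O-:3]` carries an isopropyl group on C2, and O3 sits on S9. The alkene `[CH2:5]=[CH:1]c1c(F)c(F)c(F)c(F)c1F` has the pentafluorophenyl group on C1, and C5 is a bare methylene end. In the other member the alkene is `[CH2:5]=[CH:1]C1CC1`, with a cyclopropyl group on that same C1, and nothing else changes. In both reactions C2-C5 forms and O3-C1 forms, closing a ring of five atoms. The one change sits directly on C1, an atom that gains a bond.

What might we expect from these structures alone? The forecaster reasoned that the dipole would be the electron-rich partner and would pair best with an alkene holding a low empty orbital. The pentafluorophenyl group was expected to lower that accepting orbital considerably. The cyclopropyl group should do little to that orbital, and the orbital gap between the partners should stay larger. The forecaster judged the loss of conjugation at the double bond a lesser cost than this orbital gain. The forecaster concluded that the pentafluorophenyl member would have the lower barrier, and it guessed a figure for the gap between them.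

We fix the convention here: barriers are counted from the separated molecules; unless something else is named they are given in electronic energy, in the gas phase, at ωB97M-V/def2-TZVP//B3LYP-D3(BJ)/def2-SVP. On the ordering of the two members, the blind forecast that the pentafluorophenyl member would have the lower barrier holds: the barrier in electronic energy above the separated molecules at ωB97M-V/def2-TZVP//B3LYP-D3(BJ)/def2-SVP in the gas phase for the pentafluorophenyl member, 16.7 kcal/mol, is lower than that for the cyclopropyl member, 18.8 kcal/mol. The blind forecast of 3.0 kcal/mol for the gap by which the pentafluorophenyl member would lie below the other, both barriers taken in electronic energy above the separated molecules at ωB97M-V/def2-TZVP//B3LYP-D3(BJ)/def2-SVP in the gas phase, came out 0.9 kcal/mol too large, which counts as a hit. Written as a plain difference, the barrier in electronic energy above the separated molecules at ωB97M-V/def2-TZVP//B3LYP-D3(BJ)/def2-SVP in the gas phase of the pentafluorophenyl member lies 2.1 kcal/mol below that of the cyclopropyl member.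

Now we turn to the exo transition state of each member, and we ask what the change on C1 leads us to look at. The charges are IAO charges and the bond orders are of Wiberg's kind, in the IAO basis, at B3LYP-D3(BJ)/def2-SVP. The transition state is early in both members. The bond that ends on the varied carbon is O3-C1, and we set it beside C2-C5. For the pentafluorophenyl member, at the transition state of the pentafluorophenyl member, O3-C1 is less advanced than C2-C5. Next we read the two atoms of that forming bond, starting with the carbon that carries the group. On this carbon, the charge on C1 at the transition state of the pentafluorophenyl member, -0.09 e, is more negative than that at the transition state of the cyclopropyl member, -0.05 e. At the other end of the bond, the charge on O3 at the transition state of the cyclopropyl member, -0.76 e, is more negative than that at the transition state of the pentafluorophenyl member, -0.73 e. The remaining comparison goes quickly: the two members are about the same in the mean share of their change in bond order that the two forming bonds have made, the charge on C2, the charge on C5 and the synchronicity, all at the transition state. Where the step ends, the reaction energy in electronic energy between the separate, relaxed molecules of the two sides at ωB97M-V/def2-TZVP//B3LYP-D3(BJ)/def2-SVP in the gas phase for the pentafluorophenyl member, -34.3 kcal/mol, is higher than that for the cyclopropyl member, -36.9 kcal/mol. We close on the level used for the geometries, where the barrier in electronic energy above the separated molecules at B3LYP-D3(BJ)/def2-SVP in the gas phase for the pentafluorophenyl member, 4.6 kcal/mol, is lower than that for the cyclopropyl member, 7.7 kcal/mol.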